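`CC(=O)O[C@H:8]1[CH:7]=[N:1][CH2:6]1`

Start with what hangs on the reacting atoms. C8 carries the acetoxy group through its ester oxygen, plus one hydrogen, and it is the only one of the reacting atoms with a substituent other than hydrogen. C7 carries one hydrogen, C6 carries two, and N1 has nothing beyond its two ring neighbours.

The reactant is `CC(=O)O[C@H:8]1[CH:7]=[N:1][CH2:6]1`. Its ring has four atoms, three carbons and one nitrogen, and holds one double bond, between carbon and nitrogen. Reading round the ring: C8 is singly bonded to C7, C7 is doubly bonded to N1, N1 is singly bonded to C6, and C6 closes back onto C8. So the acetoxy-bearing carbon sits right beside the carbon end of the ring double bond, and the methylene C6 sits between it and N1. C8 is also the one stereocentre as drawn.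

The whole change is `CC(=O)O[C@H:8]1[CH:7]=[N:1][CH2:6]1>>CC(=O)O/[CH:8]=[CH:7]/[N:1]=[CH2:6]`. In this one step C8-C6 breaks, which opens the ring; C8-C7 rises to a double bond, N1-C6 rises to a double bond, and C7-N1 drops to a single bond. No atoms become newly connected: the three bonds that remain were ring bonds already.

The product `[CH2:6]=[N:1]/[CH:7]=[CH:8]/OC(C)=O` is an open chain with C8, C7, N1 and C6 in a row and two double bonds joined through N1. C6 is now a methylene end, doubly bonded to N1. At the other end, C8 keeps its hydrogen and the acetoxy group, which comes through with its own bonds untouched and now sits on a carbon-carbon double bond. The stereocentre at C8 is gone. Across the C8-C7 double bond, the ester oxygen and N1 are drawn on opposite sides.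

34 reactions that we have computed ourselves make up a card of this reaction's class: each, as drawn, a four-electron ring opening of a 1-azetine, each with a path that joins its two ends; all of them are computed here along the path that forms the new stereogenic double bond in the (E) form, and start from a 2-phenyl-1-azetine with a group at position 4 or a 1-azetine with a group at position 3. A barrier counts from the minimum at the reactant end of the path; all energies are electronic, at ωB97M-V/def2-TZVP//B3LYP-D3(BJ)/def2-SVP in the gas phase. On the card the middle eight tenths of the barriers run from 27.8 kcal/mol to 36.4 kcal/mol, around a median of 33.6 kcal/mol. With each member left out in turn, the median of the others misses its barrier by 2.9 kcal/mol on the mean and comes within two kcal/mol for 41% of them. Made without this reaction, the estimate is 33.8 kcal/mol. The barrier from the calculation itself is 31.9 kcal/mol. Among the card's barriers this one lies inside the span that holds eight of ten. At 1.9 kcal/mol too high, the estimate's miss is smaller than the card's mean error of 2.9 kcal/mol. At the saddle point, for C8-C6 the card's middle eight tenths run from 2.08 Å to 2.12 Å, the card's estimate is 2.10 Å, the calculated length 2.09 Å. The saddle point is central, judged by how far the bond changes have come.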